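Let us put the reactant on the board and read what is drawn: `CN(C)[C:8]12O[N:6]1[CH:3]=[CH:7]2`. C8 is the crowded crossing point of the drawing. It carries the dimethylamino group, it is bonded to the ring oxygen, to N6 and to C7. N6 in turn is bonded to that same oxygen and to C3, and C3 is joined to C7 by a double bond. We have two small rings sharing the C8-N6 bond: a ring of three atoms made of C8, the oxygen and N6, and a ring of four atoms made of C8, N6, C3 and C7.

Now the product, `CN(C)[c:8]1o[n:6][cH:3][cH:7]1`. Here we find one ring of five atoms: C8, the oxygen, N6, C3 and C7, with the dimethylamino group still on C8. The shared bond is gone. C8-N6 breaks, and this is the only bond that is drawn on one side and absent on the other. The oxygen keeps both of its neighbours throughout, and the reacting atoms C8 and N6 at the transition state form a ring of three atoms with the bridging oxygen.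

What do we want to know? How long is C8-N6 at each end of the stretch in which the bonds change, and what does it cost in energy there? Where on that stretch does the transition state lie? How high is the barrier? And does the path show one stage or several?

Two conventions, then we walk. For the bonding, the bond orders are of Wiberg's kind, in the IAO basis and the charges are IAO charges. For the heights, energies are given in electronic energy at B3LYP-D3(BJ)/def2-SVP in the gas phase, unless something else is named, and a barrier is counted from the minimum at the reactant end of the path.

We start at the reactant end and look at the bond shared by the two rings. 2% into the stretch of the path in which the bonds change, the electronic energy at B3LYP-D3(BJ)/def2-SVP in the gas phase stands at 0.9 kcal/mol above the minimum at the reactant end of the path; C8-N6 is 1.52 Å long (bond order 0.80).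

Next we ask for the shape of the whole profile, and the calculation finds that the path has a single stage. We then ask for the place of the saddle point, and here the transition state comes at 54% of the stretch of the path in which the bonds change. On the scale of bond change, judged by how far the bond changes have come, the transition state is central. For the breaking bond itself, C8-N6 reaches half of its change at 53% of the stretch of the path in which the bonds change.

How high is that saddle point? The calculation gives a barrier of 5.8 kcal/mol in electronic energy above the minimum at the reactant end of the path at B3LYP-D3(BJ)/def2-SVP in the gas phase. On the same geometries a second treatment gives a barrier of 7.3 kcal/mol in electronic energy above the minimum at the reactant end of the path at ωB97M-V/def2-TZVP//B3LYP-D3(BJ)/def2-SVP in the gas phase.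

Now we move past the top, toward the product end, and keep our eyes on the same pair of atoms, C8 and N6, with the oxygen still bridging them. 97% into the stretch of the path in which the bonds change, the electronic energy at B3LYP-D3(BJ)/def2-SVP in the gas phase stands at -0.5 kcal/mol above the minimum at the reactant end of the path; C8-N6 is 1.97 Å long (bond order 0.16).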